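Let us put the reaction on the board: `[H]/N=[CH:2]\[O:9]/[C:5](N)=[CH:7]\[CH2:3][CH3:4]>>[H]/N=[CH:2]\[CH3:4].N[C:5](=[O:9])[CH:7]=[CH2:3]`. C2 is an imine carbon, and O9 sits on it. O9 leads on to C5, which bears an amino group and a double bond to C7. C7 is joined to C3, and C3 bears the methyl carbon C4. On the right we find an imine whose C2 now bears C4, and an amide whose C5 bears O9 as its carbonyl oxygen and whose C7 and C3 share a double bond. One bond forms and two break: C4-C2 forms, while C4-C3 and C2-O9 break. Along the chain, C7-C3 rises to a double bond, C5-C7 drops to a single bond and C5-O9 rises to a double bond. The reacting atoms form a ring of six atoms at the transition state: C4, C3, C7, C5, O9 and C2.

What should we make of that from the structures alone? The forecaster reasoned that a methyl carbon would bridge two centres poorly. The forecaster judged the barrier by the cost of moving a saturated carbon. The forecaster thought C4-C3 would be the most demanding event, with only a primary carbon at C3. It reasoned that C4-C3 would stretch first and that C4-C2 would close only then. It pictured the path in two stages through a single transition state. It concluded that this transition state would be central.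

Now we walk the path in the calculation. Barriers are counted from the minimum at the reactant end of the path; unless something else is named they are given in electronic energy, in the gas phase, at B3LYP-D3(BJ)/def2-SVP. Bond orders are Wiberg bond orders in the IAO basis. Our eyes go to C4-C2, C4-C3 and C2-O9: 3% into the stretch of the path in which the bonds change, the electronic energy at B3LYP-D3(BJ)/def2-SVP in the gas phase stands at 30.7 kcal/mol above the minimum at the reactant end of the path; C4-C2 is 2.60 Å long (bond order 0.02), C4-C3 is 1.69 Å long (0.98), C2-O9 is 1.53 Å long (0.88).

Where does the transition state lie? The transition state comes at 52% of the stretch of the path in which the bonds change. We return to C4-C2, C4-C3 and C2-O9 at that point: 52% into the stretch of the path in which the bonds change, the electronic energy at B3LYP-D3(BJ)/def2-SVP in the gas phase stands at 90.6 kcal/mol above the minimum at the reactant end of the path; C4-C2 is 2.20 Å long (bond order 0.41), C4-C3 is 2.15 Å long (0.44), C2-O9 is 1.94 Å long (0.36).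

How far along are the three bonds at this point? The blind forecast that the transition state would be central holds: the three forming and breaking bonds have made 54% of their change in bond order at the transition state, on average: by that measure (under 40% early, over 60% late) it is central; where it lies on the way, in per cent of the stretch, is another measure. C2-O9 is further along than C4-C2 at the transition state.

Do the bonds change together or one after the other? The blind forecast that the path would run in two stages does not hold: along the path the bonds change in one stage. Bond by bond, C4-C2 is half changed at 58% of the stretch of the path in which the bonds change, C4-C3 is half changed at 49% of that stretch and C2-O9 is half changed at 41% of that stretch. On the sequence: the blind forecast that C4-C3 would change before C4-C2 along the path has the numbers leaning in its favour: they put C4-C3 ahead, though not by enough on every measure for a firm call.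

How high is the climb? The calculation gives a 97.0 kcal/mol barrier in electronic energy above the minimum at the reactant end of the path at ωB97M-V/def2-TZVP//B3LYP-D3(BJ)/def2-SVP in the gas phase. The path itself carries a 90.6 kcal/mol barrier in electronic energy above the minimum at the reactant end of the path at B3LYP-D3(BJ)/def2-SVP in the gas phase. The blind forecast of 55.0 kcal/mol for the barrier in electronic energy above the minimum at the reactant end of the path at B3LYP-D3(BJ)/def2-SVP in the gas phase came out 35.6 kcal/mol too low.

The point at 52% of the stretch of the path in which the bonds change is not the path's end: its energy stands 96.1 kcal/mol above the minimum at the product end of the path. The step comes with a -5.5 kcal/mol reaction energy in electronic energy between the minima at the two ends of the path at B3LYP-D3(BJ)/def2-SVP in the gas phase.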